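Which bonds change in this reaction, and how high is its barrier?

Begin with the reactant as drawn, `CO[C:9]1=[N:2][C@H:4](c2cccc(F)c2)[CH2:1]1`, and walk round its four-membered ring, which holds three carbons and one nitrogen. C9 carries the methoxy group through its oxygen, has a double bond to N2 and a single bond to C1. N2 bears nothing outside the ring: its two bonds go to C9 and C4. C4 is the stereocentre, and it holds one hydrogen and the aryl group, a phenyl ring with a fluorine at a meta position. C1 is a plain methylene group, joined to C4 on one side and to C9 on the other. C4 and C9 therefore stand diagonally across the ring, linked through N2 on one path and through C1 on the other, and the two substituents of the ring sit on these two carbons.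

Now put the whole step in front of you: `CO[C:9]1=[N:2][C@H:4](c2cccc(F)c2)[CH2:1]1>>CO[C:9](/[N:2]=[CH:4]/c1cccc(F)c1)=[CH2:1]`. The product holds the same atoms, so it is an isomer of the reactant, but it has no ring apart from the aryl group. Its heavy-atom backbone is an open chain that runs C1, C9, N2, C4, with a methylene end at C1 and the aryl group at the other end on C4.

Go through the bonds one at a time. C1-C4 breaks, and it is the one bond of the step that is lost outright. C1-C9 rises to a double bond. N2-C4 rises to a double bond as well. C9-N2 drops to a single bond. The reactant has one double bond outside the aryl group and the product has two, joined through N2 and C9. C1 keeps its two hydrogens and C4 its one hydrogen, so no hydrogen changes place. The methoxy group stays on C9, and C4 is no stereocentre in the product.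

No structure was relaxed in a solvent: each number there rests on single points at the gas-phase geometries and is set against the gas phase; energies are electronic, at B3LYP-D3(BJ)/def2-SVP, the barrier counted from the minimum at the reactant end of the path; 0.5 kcal/mol or less counts as about the same.

The calculation finds for this ring opening a barrier of 29.0 kcal/mol in the gas phase.

Acetonitrile raises the barrier by 0.7 kcal/mol in the conductor-like model and raises it by 1.5 kcal/mol in SMD.

Toluene raises the barrier by 0.3 kcal/mol in the conductor-like model and raises it by 1.0 kcal/mol in SMD: the first counts as about the same as in the gas phase.

Between the two solvents in the conductor-like model the barrier differs by 0.4 kcal/mol, which counts as about the same.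

By charge is meant the IAO charge.

The labelled atoms are C1, C4, C9 and N2, the atoms of the reactant's ring as drawn, and the bonds that change at them are C1-C4, which breaks, C1-C9 and N2-C4, which rise to double bonds, and C9-N2, which drops to a single bond.

The labelled atoms bear 0.11 e more charge, whatever its sign, at the transition state than at the reactant end of the path.

In every 100 steps computed alike whose labelled atoms bear over 0.10 e more charge, signs aside, at the transition state, acetonitrile in the conductor-like model lowers the barrier in 64, raises it in 15 and leaves it about the same in 21: this step belongs to the 15 with the higher barrier; in SMD acetonitrile raises this step's barrier.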